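The reactant is an open chain in which a quaternary carbon carries a methyl group, an ethyl group and two imine groups: one with a methyl substituent on its carbon, the other with a hydrogen there.

`[H]/N=[C:9](/C)[C:2](C)(CC)/[CH:3]=[N:6]/[H]>>[H]/N=[C:9](/C)[NH:6]/[CH:3]=[C:2](\C)CC`

In the product the methyl-bearing imine carbon sits on nitrogen, and an alkene stands where the quaternary centre was. As drawn, N6-C9 forms and C9-C2 breaks.

In the order reactant end of the path, transition state, product end, the bonds that change have these Wiberg orders (IAO basis, at B3LYP-D3(BJ)/def2-SVP): N6-C9 0.00, 0.68, 1.13; C9-C2 0.95, 0.52, 0.02; C2-C3 0.97, 1.15, 1.83; N6-C3 1.99, 1.68, 1.05.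

The migrating carbon C9 is attached at one end of the C2, C3, N6 chain in the reactant and at the other end in the product, and with these atoms it closes the ring of four reacting atoms at the transition state. A synchronicity of 1 would mean that the bonds that form or break (N6-C9 and C9-C2) have all gone through the same share of their change in bond order at the transition state; it is 0.86, and the bonds that only change their order are not counted in it.

In e, and once more in the order reactant end of the path, transition state, product end, the labelled atoms bear these IAO charges, at B3LYP-D3(BJ)/def2-SVP: C9 0.19, 0.24, 0.27; C2 -0.01, -0.09, 0.02; C3 0.06, 0.08, -0.08; N6 -0.42, -0.25, -0.33.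

N6 is the nitrogen of the imine group whose carbon bears a hydrogen; it carries one hydrogen itself on both sides of the drawing, and in the product it links C3 to C9. The population analysis shows that on the way to the transition state N6 has become more positive by 0.17 e: the largest such shift among the labelled atoms.

Reactant end of the path, transition state, product end: in that order, the sum of the Wiberg orders of the changing bonds that end at one atom: N6 (N6-C9 and N6-C3): 1.99, 2.36, 2.18, the transition state's the highest of the three.

For the transfer of the methyl-bearing imine group from C2 to N6, the calculation gives a barrier in electronic energy above the minimum at the reactant end of the path at ωB97M-V/def2-TZVP//B3LYP-D3(BJ)/def2-SVP in the gas phase that comes to 62.6 kcal/mol.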